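On seeing `C=[C:4]([O:7]C)[C:1](O)=[C:9]=[O:2]` beside `C=[C:4]=[C:1](O)[C:9](=[O:2])[O:7]C`, the forecaster thought of a shift of the methoxy group across three atoms. The drawn structures say this much: O7 is bonded to C4 on the left and to C9 on the right, C1 lies between these two carbons, and C1 bears a hydroxyl group on both sides of the arrow. O7-C9 forms and C4-O7 breaks. The carbon chain stays as it is; C4 becomes the middle carbon of an allene, and C9 becomes the carbonyl carbon of a methyl ester. The reacting atoms O7, C4, C1 and C9 close a ring of four atoms at the transition state.

The forecaster reasoned that the small ring would force both partial bonds to be long and bent. It reasoned that the ketene carbon C9 should attract a lone pair of O7. The forecaster argued that the hydroxyl group on C1 would push electron density into the conjugated system, so that O7 could reach C9 while its bond to C4 loosened. The forecaster pictured the oxygen O2 as taking up the developing negative charge, and it thought that C1 would support the growing allene centre at C4. To the forecaster the barrier should therefore be appreciable yet passable, and it expected a value under that of an ordinary alkoxy shift of this kind. The forecaster judged the ester and allene to be the stabler pair, and it reasoned that the four-membered arrangement would keep the geometry rather symmetric. The forecaster concluded that the transition state would be central. For the lengths, it expected C4-O7 to be stretched past its length in the enol ether, and it expected O7-C9 to be the longer of the two partial bonds.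

The geometry comes first. In the starting minimum the optimised structure has a C4-O7 distance of 1.36 Å at the reactant end of the path. At the saddle point the same bond shows a C4-O7 distance of 1.79 Å at the transition state. On this breaking bond, the forecast of 1.85 Å for C4-O7 was 0.06 Å too long, which counts as a hit. The new bond to the former ketene carbon shows an O7-C9 distance of 1.56 Å. The forecast of 1.95 Å for O7-C9 was 0.39 Å too long. The finished ester has an O7-C9 distance of 1.33 Å at the product end of the path.

The next question is how far the electrons have moved at the saddle point. A convention is needed: by bond order is meant the Wiberg bond order in the IAO basis, by charge the IAO charge, at B3LYP-D3(BJ)/def2-SVP. The calculation finds an O7-C9 bond order of 0.68 at the transition state and a C4-O7 bond order of 0.50. Along the carbon frame there are a C1-C4 bond order of 1.35 and a C1-C9 bond order of 1.21. The carbonyl oxygen keeps a C9-O2 bond order of 1.82. Put on a scale from reactant to product, O7-C9 has covered 61% of the way to its product bond order, and C4-O7 has covered 54% of the way to its product bond order. On average the two forming and breaking bonds stand at 57% of their change in bond order. Regarding the place of the saddle point along the path, the blind forecast that the transition state would be central holds: the transition state is central.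

What remains is the height of the climb. For the energies one convention applies: unless something else is named, an energy here is an electronic energy at ωB97M-V/def2-TZVP on geometries from B3LYP-D3(BJ)/def2-SVP in the gas phase, and a barrier is counted from the minimum at the reactant end of the path. Between the two ends, the rearrangement has a reaction energy in electronic energy between the minima at the two ends of the path at ωB97M-V/def2-TZVP//B3LYP-D3(BJ)/def2-SVP in the gas phase that comes to -15.8 kcal/mol. The path runs in one stage. The passage through the four-membered ring has a barrier in electronic energy above the minimum at the reactant end of the path at ωB97M-V/def2-TZVP//B3LYP-D3(BJ)/def2-SVP in the gas phase that comes to 37.8 kcal/mol. As to that height, the blind forecast of 30.0 kcal/mol for the barrier in electronic energy above the minimum at the reactant end of the path at ωB97M-V/def2-TZVP//B3LYP-D3(BJ)/def2-SVP in the gas phase was 7.8 kcal/mol too low.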